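The opening thought on seeing `C1CC1C[C:9](CC1CC1)=[O+:3][O-:6]>>C1CC1C[C:9]1(CC2CC2)[O:6][O:3]1` is that the terminal oxygen O6 must reach the carbon C9 at the other end of a three-atom chain. As drawn, from left to right, this step is a closure of a carbonyl oxide to a dioxirane. In the drawn reactant, C9 is double-bonded to O3, which carries a formal positive charge, and O6 carries a formal negative charge. Each of the two substituents on C9 is a cyclopropylmethyl group, with a methylene carbon between C9 and the three-membered carbon ring. In the product, C9, O3 and O6 make up a three-membered ring, and C9-O3 drops to a single bond.

The forecaster reasoned that O6 would have to rotate toward C9 and that the electrons of the charge separation would be spent on the new bond. It reasoned that the cyclopropane rings would be too remote to conjugate with C9 and that the substituents would behave as plain saturated alkyl groups. The forecaster expected them to donate mildly to C9 and to stabilize the reactant slightly. The barrier was expected to lie somewhat below that of the parent unsubstituted carbonyl oxide. The forecaster reasoned that a barrier would remain because the pi bond would have to be disrupted and the oxygen-oxygen bond would have to twist. The forecaster pictured C9-O6 at the saddle point roughly midway in distance between the bent chain of the reactant and the closed ring. It concluded that the transition state would be central.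

For the energies of this step, energies are given in enthalpy at ωB97M-V/def2-TZVP//B3LYP-D3(BJ)/def2-SVP in the gas phase, unless something else is named, and a barrier is counted from the minimum at the reactant end of the path. The climb to the saddle point comes out as an 18.7 kcal/mol barrier in enthalpy above the minimum at the reactant end of the path at ωB97M-V/def2-TZVP//B3LYP-D3(BJ)/def2-SVP in the gas phase. The blind forecast of 19.0 kcal/mol for the barrier in enthalpy above the minimum at the reactant end of the path at ωB97M-V/def2-TZVP//B3LYP-D3(BJ)/def2-SVP in the gas phase lies 0.3 kcal/mol over the calculated value and counts as a hit. For the step as a whole, the calculation arrives at a reaction energy in enthalpy between the minima at the two ends of the path at ωB97M-V/def2-TZVP//B3LYP-D3(BJ)/def2-SVP in the gas phase that comes to -23.0 kcal/mol. The path has a single stage.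

The optimised saddle point has a C9-O6 distance of 2.01 Å at the transition state. The forecast of 1.95 Å for C9-O6 is 0.06 Å shorter than the calculated value and counts as a hit. The closed ring has a C9-O6 distance of 1.40 Å at the product end of the path.

Charges and bond orders describe the same region of the path, and charges are IAO charges and bond orders are Wiberg bond orders in the IAO basis, at B3LYP-D3(BJ)/def2-SVP. The reactant carries C9 with a charge of 0.31 e at the reactant end of the path and O6 with a charge of -0.48 e. The saddle point carries C9 with a charge of 0.43 e at the transition state and O6 with a charge of -0.44 e. Its bonding shows C9-O6 with a bond order of 0.36 and C9-O3 with a bond order of 1.33. C9-O6 has made 12% of its change in bond order. The blind forecast that the transition state would be central does not hold: the saddle point is early.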